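Student: What happens in this step, and how far does its barrier depend on the kind of calculation behind it?

Tutor: Begin with the groups on the reacting atoms in the step as drawn: `CCS[C:4]([N-:8][N+:6]#[C:3]C)=[O:2]>>CCS[c:4]1[n:8][n:6][c:3](C)[o:2]1`. As drawn, from left to right, this step is a ring closure of an N-acyl nitrile imine to a 1,3,4-oxadiazole. Take the reactant, `C[C:3]#[N+:6][N-:8][C:4](=[O:2])SCC`, from its left end. An ethyl group sits on a sulfur atom, and that sulfur sits on C4, the carbonyl carbon. C4 has two further neighbours: O2, joined to it by a double bond, and N8, joined to it by a single bond. N8 carries a formal negative charge. Its other neighbour is N6, which carries a formal positive charge and is joined to C3 by a triple bond. C3 has one further neighbour, a methyl group. The reactant is an open chain with no ring anywhere, and its two charged nitrogen atoms stand side by side.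

Now count along that chain from O2 through C4, N8 and N6 to C3. That makes five atoms, so a bond between the two ends closes a five-membered ring. This new bond is C3-O2, the one bond that forms in the step. C4-O2 drops to a single bond, and N8-C4 rises to a double bond. C3-N6, a triple bond in the reactant, is a double bond in the product when the ring is written with localised bonds. The product, `CCS[c:4]1[n:8][n:6][c:3](C)[o:2]1`, has that new ring, with O2 joined to both C3 and C4. C3 bears the methyl group, C4 bears the ethylthio group, and both formal charges are gone.

Geometries from B3LYP-D3(BJ)/def2-SVP; on them electronic energies in the gas phase, barriers from the reactant at its lowest located minimum. At B3LYP/def2-SVP this step's barrier is 10.8 kcal/mol, at B3LYP-D3(BJ)/def2-SVP 9.6 kcal/mol: a move by -1.2 kcal/mol. The class's own record, 97 steps computed alike: a median move of -1.1 kcal/mol, eight of ten from -1.2 kcal/mol to -0.8 kcal/mol: this step lies at the lower edge of that span. What to allow for on a next step of this class computed alike: 0.3 kcal/mol around the barrier at B3LYP/def2-SVP with the class's median added, as in eight of ten or more of these steps. For this step the sum is 9.7 kcal/mol and the barrier at B3LYP-D3(BJ)/def2-SVP 9.6 kcal/mol: 0.1 kcal/mol apart, within the allowance; taken as it is, the barrier at B3LYP/def2-SVP misses that at B3LYP-D3(BJ)/def2-SVP by 1.2 kcal/mol; this step is one of the 97 steps counted.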